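`COC(=O)c1ccc2c(-c3ccccc3)cc([CH:7]=[O:5])c-2cc1.[IrH+:6]<-1<-2<-3<-4<-5([O:1]CC[NH:3]5C)<-[cH]5[cH-]4[cH]3[cH]1[cH]52`

The organic partner is an azulene aldehyde, with C7 bonded to the five-membered ring, a phenyl group on that same ring and a methyl ester on the seven-membered ring, and it enters the step beside an iridium complex: `COC(=O)c1ccc2c(-c3ccccc3)cc([CH:7]=[O:5])c-2cc1.[IrH+:6]<-1<-2<-3<-4<-5([O:1]CC[NH:3]5C)<-[cH]5[cH-]4[cH]3[cH]1[cH]52>>COC(=O)c1ccc2c(-c3ccccc3)cc([CH2:7][OH:5])c-2cc1.[Ir+:6]<-1<-2<-3<-45(<-[cH-]6[cH]1[cH]2[cH]4[cH]63)[O:1]CC[N:3]5C`.

What happens here is the reduction of a carbonyl group by an iridium hydride and the amine bound beside it. In the starting complex Ir6 bears cyclopentadienyl and an amino alkoxide. Ir6 also holds H6, and N3 carries H3 and a methyl group. The charges drawn on the metal and on its ring cancel, and the complex is neutral. Behind both geometries and energies stands a neural network potential, OrbMol v2. The two drawn molecules lie together as a single complex at the start and at the end. As drawn, C7-H6 and O5-H3 form, and Ir6-H6 and N3-H3 break. The aromatic ring on C7 faces the ring ligand of Ir6, and the opposite arrangement was not computed.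

The forecaster was given the structures, the type of step, the method and a remark on the start, but no number. The forecaster took the metal to be saturated at the start and reasoned that losing the hydride and the proton left an electron-poor amido centre, a penalty softened by N3 and O1, which could both donate into the vacated metal orbital. It judged H6 only moderately hydridic, as the bare ring ligand was a weaker donor than a fully methylated one and the iridium-hydrogen bond was strong. It also rated the carbonyl at C7 a poor acceptor, since the five-membered part of the azulene pushed electron density into it, giving an amide-like character that was lost on reduction and that the ester only partly offset. The hydrogen bond from N3-H3 to O5 and an attractive contact between the aromatic face and the ring ligand were thought to organise the start, and with that bound minimum as reference the forecaster judged the barrier moderate. It pictured the alcohol still hydrogen-bonded to the amido complex at the end, which made the step slightly uphill. It saw a concerted but asynchronous transfer, with the hydride leading and the proton lagging, through a saddle somewhat late for the hydride.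

OrbMol v2 approximates ωB97M-V/def2-TZVPD, and a small network trained at that level on like steps corrected the electronic energies. Zero-point energy is not part of the electronic energies, and a hydrogen moves in this step. Counting starts at the starting form, with gas-phase electronic energy. The computation gives a climb of 28.7 kcal/mol to the saddle point. The start is one located arrangement of the partners, in one conformer, which need not be the lowest. On the barrier the forecaster gave 11.0 kcal/mol, which is 17.7 kcal/mol too low. Counted from the start, the final form is 10.7 kcal/mol higher. For the end minus the start the guess stood at 3.0 kcal/mol, 7.7 kcal/mol too low.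

At the transition state the hydride lies nearer to carbon than to the metal but still bridges both, and the proton is on the move. At the saddle point C7-H6 is 1.23 Å, at the end 1.10 Å. For C7-H6 in the transition state the guess was 1.55 Å, 0.32 Å too long. Ir6-H6 goes from 1.58 Å at the start to 1.92 Å in the transition state. On Ir6-H6 at the saddle the forecaster named 1.74 Å, which is 0.18 Å too short. Meanwhile, N3-H3 is 1.02 Å at the start and 1.19 Å in the transition state. At the end O5-H3 reads 0.97 Å. The saddle-point length of O5-H3 is left out, as the method fixes it less well. O5-C7 is 1.23 Å at the start, 1.33 Å at the saddle and 1.42 Å at the end. Ir6-N3 runs from 2.13 Å at the start to 2.08 Å at the saddle point and to 1.93 Å at the end, and at the start Ir6-O1 is 2.03 Å, at the saddle point 1.98 Å, at the end 1.96 Å. At the transition state the angle Ir6-H6-C7 comes to 147°, and the angle N3-H3-O5 is 170° at the transition state. Just this step of the cycle was calculated.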